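`O=[C:5]=[CH:2]Br.FC[CH:3]=[O:9]>>O=[C:5]1[C@H:2](Br)[C@H:3](CF)[O:9]1`

`O=[C:5]=[CH:2]F.FC[CH:3]=[O:9]>>O=[C:5]1[C@H:2](F)[C@H:3](CF)[O:9]1`

The two reactions drawn here belong to one class: read from left to right, each is a [2+2] cycloaddition of a ketene with a carbonyl compound to a beta-lactone.

Both reactions use fluoroacetaldehyde, in which the carbonyl carbon C3 is double-bonded to O9 and carries a fluoromethyl group. Both also use a ketene, in which the central carbon C5 holds the ketene oxygen and is double-bonded to the terminal carbon C2. In each case two bonds form: C2-C3 forms between the ketene terminus and the aldehyde carbon, and C5-O9 forms between the ketene centre and the aldehyde oxygen. C2-C5 drops to a single bond, and C3-O9 drops to a single bond. The one changed group is the halogen on C2, an atom that gains a bond: the bromo member starts from bromoketene and has bromine there, and the fluoro member starts from fluoroketene and has fluorine there. Each product is a beta-lactone with a four-membered ring. Its ring atoms are C2, C3, O9 and C5, with the halogen on C2, the fluoromethyl group on C3 and an exocyclic carbonyl oxygen on C5.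

Gaps of 1.0 kcal/mol or less are left uncalled; the level B3LYP-D3(BJ)/def2-SVP and the gas phase hold for every barrier here; a barrier means, for both members, the height above the separated molecules; no structure is optimised anew for the other kind of energy: geometries and harmonic frequencies are those of B3LYP-D3(BJ)/def2-SVP; a free energy here means 298.15 K and an ideal gas at 1 atm for every molecule; at the saddle point the two molecules move as one: of two molecules' translation and rotation only one molecule's is left, and the free energy counts that loss where the electronic energy does not.

In electronic energy the calculation gives 15.4 kcal/mol for the bromo member and 8.7 kcal/mol for the fluoro member; the fluoro member's is the lower by 6.7 kcal/mol.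

For the bromo member the barrier in free energy is 29.9 kcal/mol, for the fluoro member it is 23.3 kcal/mol: the fluoro member has the lower one, by 6.6 kcal/mol.

The barriers move by +14.5 kcal/mol for the bromo member and by +14.6 kcal/mol for the fluoro member between electronic energy and free energy: the gap (the fluoro member's barrier less the bromo member's) goes from -6.7 kcal/mol to -6.6 kcal/mol and so moves by 0.1 kcal/mol.

Among 461 counted pairs that 357 reactions of the class form, the same change of the kind of energy moves a barrier by 14.1 kcal/mol in the median and a pair's gap by 0.3 kcal/mol, sizes without sign; eight of ten gaps move by 0.8 kcal/mol or less; 338 of the pairs have a gap that is called in electronic energy: in free energy the order is kept in 325 of these, turned round in none and too close to call in 13; the count holds this pair too.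

Should a further pair of this class come up, the gap in electronic energy carries over to free energy as it is, within 0.8 kcal/mol in eight cases of ten; against a gap's 0.3 kcal/mol, a barrier's own median move is 14.1 kcal/mol: twice as much or more; how true the harmonic treatment is lies outside these numbers.

The gap of this pair moves by 0.1 kcal/mol, which lies within the 0.8 kcal/mol of eight in ten; the order of the two holds, with the fluoro member the lower in electronic energy as in free energy.

How often such an estimate holds was counted on some computed cases of the class; for further cases it may hold less often.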